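`CC[C:7](C)=[N+:2]=[N-:9].C[C:5]#[CH:6]>>CC[C@@:7]1(C)[N:2]=[N:9][C:5](C)=[CH:6]1`

`CC[C:7](C)=[N+:2]=[N-:9].COC[C:5]#[CH:6]>>CC[C@@:7]1(C)[N:2]=[N:9][C:5](COC)=[CH:6]1`

The two reactions drawn here belong to one class: read from left to right, each is a 1,3-dipolar cycloaddition of a diazo compound to an alkyne.

The single change between the two structures is the group on C5 of the alkyne: the methyl member has a methyl group there, and the methoxymethyl member has a methoxymethyl group, a methylene carbon bound to C5 and then an oxygen that carries a methyl. That group stands directly on a reacting atom. The other alkyne carbon, C6, is the terminal one and carries a hydrogen. The diazo partner is the same in both members: C7 carries a methyl and an ethyl group and is bound to N2, which is bound to the end nitrogen N9, with a formal plus charge on N2 and a formal minus charge on N9. Two bonds form, C7-C6 and N9-C5, and no bond breaks outright. C7-N2 drops to a single bond, and C6-C5 drops to a double bond. Each product is a neutral five-membered ring of C7, N2, N9, C5 and C6, with one double bond between the two nitrogens and one between C5 and C6. C7 is now a ring carbon that keeps its methyl and ethyl groups.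

Either member's barrier starts from the separated molecules; each structure is the one optimised in the gas phase, with the solvent model added by a single-point calculation; every barrier below is an electronic energy at B3LYP-D3(BJ)/def2-SVP; two barriers that lie 1.0 kcal/mol or less apart count as too close to call.

In the gas phase, the methyl member has a barrier of 10.3 kcal/mol and the methoxymethyl member one of 6.3 kcal/mol: the two lie 4.0 kcal/mol apart, and the methoxymethyl member has the lower barrier.

In a conductor-like polarizable continuum model of toluene one finds a barrier of 11.2 kcal/mol for the methyl member and of 6.9 kcal/mol for the methoxymethyl member, a gap of 4.3 kcal/mol with the methoxymethyl member as the lower.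

Between the gas phase and the conductor-like model of toluene the two barriers move by +0.9 kcal/mol (the methyl member) and +0.6 kcal/mol (the methoxymethyl member); with its sign, as the methoxymethyl member's barrier less the methyl member's, the gap reads -4.0 kcal/mol and then -4.3 kcal/mol: a move of 0.3 kcal/mol.

Among 406 counted pairs that 379 reactions of the class form, a barrier's move has a median size of 0.9 kcal/mol, a gap's move one of 0.3 kcal/mol, and eight of ten gaps move by no more than 0.7 kcal/mol; the order that is called in the gas phase, in 281 pairs, stands in the conductor-like model of toluene in 261, is turned round in none and is too close to call in 20; this pair is one of those counted.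

If a further pair of this class is in question, carry the gap over from the gas phase to the conductor-like model of toluene unchanged and allow 0.7 kcal/mol, which covers eight cases of ten; a single barrier is another matter: its median move, 0.9 kcal/mol, is at least twice the gap's, 0.3 kcal/mol; the 0.7 kcal/mol comes from the spread of the gaps' moves and says nothing of the error of the continuum model.

This pair's gap moves by 0.3 kcal/mol, within the allowance of 0.7 kcal/mol; the methoxymethyl member has the lower barrier in the gas phase and in the conductor-like model of toluene alike: the order holds.

How often such an estimate holds was counted on some computed cases of the class; for further cases it may hold less often.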